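Two bonds have to break and one has to form. In `C[C@@H:8]([OH:7])[CH2:4][C:5]#[N:6]` the hydroxyl hydrogen H7 leaves its oxygen, so O7-H7 breaks, and it ends on the nitrile nitrogen, so N6-H7 forms. The carbon-carbon link between the carbinol carbon and the methylene group, C8-C4, breaks as well, and the molecule falls into two fragments, `C[CH:8]=[O:7]` and `[NH:6]=[C:5]=[CH2:4]`. The drawn structures show the remaining changes. C8-O7 rises to a double bond and becomes the carbonyl group of the aldehyde. C4-C5 rises to a double bond, while C5-N6 is drawn triple in the reactant and double in the second fragment. Counting round from H7 through O7, C8, C4, C5 and N6 returns to H7: at the saddle point the reacting atoms form a ring of six atoms.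

The case is of interest here for a narrower reason than its mechanism. The saddle point and the minima on both sides of it were optimised at a single level, and every other level enters as a single-point energy on those geometries. How high is the barrier for this fragmentation, and how far does the number depend on the level that is named beside it? What does each of the other three levels do to it?

The convention comes before any energy: the level is B3LYP-D3(BJ)/def2-SVP in the gas phase and the energies are given in electronic energy, unless something else is named; a barrier is counted from the minimum at the reactant end of the path.

The shifts are taken before the barriers, starting with the level whose name stands closest to that of the geometries. In the calculation, going from B3LYP-D3(BJ)/def2-SVP to B3LYP/def2-SVP//B3LYP-D3(BJ)/def2-SVP, in electronic energy in the gas phase, moves the barrier, counted from the minimum at the reactant end of the path, by 0.8 kcal/mol, which counts as about the same. For the next level in the series, going from B3LYP-D3(BJ)/def2-SVP to M06-2X/def2-TZVP//B3LYP-D3(BJ)/def2-SVP, in electronic energy in the gas phase, raises the barrier, counted from the minimum at the reactant end of the path, by 7.2 kcal/mol. For the remaining one, going from B3LYP-D3(BJ)/def2-SVP to ωB97M-V/def2-TZVP//B3LYP-D3(BJ)/def2-SVP, in electronic energy in the gas phase, raises the barrier, counted from the minimum at the reactant end of the path, by 7.8 kcal/mol.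

What is shown is confined to these four levels and this one saddle point. The barriers themselves can now be set out in the same order: on the geometries optimised at B3LYP-D3(BJ)/def2-SVP, the saddle point's and those of the minima on both sides, the barrier in electronic energy above the minimum at the reactant end of the path in the gas phase comes to 43.3 kcal/mol at B3LYP-D3(BJ)/def2-SVP, 44.1 kcal/mol at B3LYP/def2-SVP, 50.6 kcal/mol at M06-2X/def2-TZVP and 51.1 kcal/mol at ωB97M-V/def2-TZVP.

The reaction energy between the two ends of the path is a separate matter. The level of the geometries gives a reaction energy of 28.1 kcal/mol in electronic energy between the minima at the two ends of the path at B3LYP-D3(BJ)/def2-SVP in the gas phase. Beside it stands a reaction energy of 26.4 kcal/mol in electronic energy between the minima at the two ends of the path at B3LYP/def2-SVP//B3LYP-D3(BJ)/def2-SVP in the gas phase. The third level of the series yields a reaction energy of 35.3 kcal/mol in electronic energy between the minima at the two ends of the path at M06-2X/def2-TZVP//B3LYP-D3(BJ)/def2-SVP in the gas phase. The series closes with a reaction energy of 33.5 kcal/mol in electronic energy between the minima at the two ends of the path at ωB97M-V/def2-TZVP//B3LYP-D3(BJ)/def2-SVP in the gas phase.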